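At first sight the forecaster thought of a chlorinated diene and a trifluoromethyl alkene held together on one short tether. Here is the step as drawn, for reading off later: `FC(F)(F)/[CH:6]=[CH:7]/CCC/[CH:1]=[CH:8]/[C:4](Cl)=[CH2:5]>>FC(F)(F)[C@H:6]1[CH2:5][C:4](Cl)=[CH:8][C@@H:1]2CCC[C@@H:7]21`. As drawn, from left to right, this step is an intramolecular Diels-Alder reaction.

Going through the labels: the chain C1, C8, C4, C5 carries two double bonds, C8-C1 and C5-C4, with chlorine on C4. C6 and C7 share the other double bond, the trifluoromethyl group sits on C6, and three methylene groups link C7 to C1. Two bonds form, C5-C6 and C1-C7. C4-C8 rises to a double bond, while C5-C4, C8-C1 and C6-C7 each drop to a single bond. The product has a five-membered ring fused to a six-membered ring, and the chlorine stays on the double bond of the six-membered ring.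

The forecaster reasoned that the trifluoromethyl group would leave the C6-C7 double bond electron-poor. It expected C5 to be the more nucleophilic diene terminus and to pair with C6, while it thought C7 would carry the larger coefficient for bond making with C1. The forecaster argued that this electronic bias and the short tether would both pull C1-C7 well ahead of C5-C6. From that it expected C1-C7 near an ordinary forming-bond distance and C5-C6 clearly longer. For the barrier, the forecaster reasoned that the tether would remove much of the entropic cost, and it thought that closing the five-membered ring would add some cost back. It expected the chlorine and the trifluoromethyl group to help only moderately, since the diene was not thought strongly electron-rich. It guessed a value for the barrier on that balance. The forecaster concluded that a transition state with one bond partly made and the other still long would be central.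

Now the calculation. Its saddle point has a single imaginary frequency of 451i cm-1, and the path runs in one stage. The ring fusion at the saddle point is cis.

The optimised structure has C5-C6 measuring 2.22 Å at the transition state; the forecast of 2.50 Å for C5-C6 was 0.28 Å too long. Over on the tethered side, the geometry shows C1-C7 measuring 2.30 Å. The forecast of 2.12 Å for C1-C7 was 0.18 Å too short. C5-C6 at the transition state, 2.22 Å, is shorter than C1-C7, 2.30 Å. For scale, take C5-C6 measuring 1.54 Å at the product end of the path, beside C1-C7 measuring 1.56 Å.

What moves at the saddle point? C5-C6 makes up 56% of the stretching of the two forming bonds in the imaginary mode, and C1-C7 makes up 44% of the stretching of the two forming bonds in the imaginary mode.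

Next question: how far have the bonds come? Bond orders are Wiberg bond orders in the IAO basis and charges are IAO charges, at B3LYP-D3(BJ)/def2-SVP. The new pair shows a bond order of 0.37 for C5-C6 at the transition state and a bond order of 0.32 for C1-C7. Inside the diene chain the same point carries a bond order of 1.35 for C4-C8, a bond order of 1.47 for C5-C4 and a bond order of 1.50 for C8-C1. The tethered partner adds a bond order of 1.48 for C6-C7. C5-C6 stands at 37% of its change in bond order, and C1-C7 stands at 32% of its change in bond order. On average the two forming bonds stand at 35% of their change in bond order. The blind forecast that the transition state would be central does not hold: the transition state is early.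

Energies go at the end of these notes. The level is ωB97M-V/def2-TZVP//B3LYP-D3(BJ)/def2-SVP in the gas phase, the energies are given in enthalpy and a barrier is counted from the minimum at the reactant end of the path, unless something else is named. Over the step as a whole the calculation has a reaction energy of -39.5 kcal/mol between the minima at the two ends of the path, in enthalpy at ωB97M-V/def2-TZVP//B3LYP-D3(BJ)/def2-SVP in the gas phase. For the climb itself, it comes out with a barrier that comes to 23.6 kcal/mol above the minimum at the reactant end of the path, in enthalpy at ωB97M-V/def2-TZVP//B3LYP-D3(BJ)/def2-SVP in the gas phase. The blind forecast of 23.0 kcal/mol for the barrier in enthalpy above the minimum at the reactant end of the path at ωB97M-V/def2-TZVP//B3LYP-D3(BJ)/def2-SVP in the gas phase was 0.6 kcal/mol too low, which counts as a hit.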